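`[H]/[N:4]=[CH:6]/C[O:7][C:9](C)(C)[CH3:2]`

Begin with the groups on the reacting atoms. C6 is the carbon of an imine, doubly bonded to N4, and N4 carries one hydrogen. A methylene group links C6 to the ether oxygen O7. The other neighbour of O7 is C9, the central carbon of a tert-butyl group. C2 is one of the three methyl carbons on C9, and H2 is one of the hydrogens on C2. The reaction as drawn is `[H]/[N:4]=[CH:6]/C[O:7][C:9](C)(C)[CH3:2]>>C[C:9](C)=[CH2:2].C1[O:7][CH:6]1[NH2:4]`.

What has to change? H2 passes from C2 to N4: C2-H2 breaks and N4-H2 forms. O7 leaves C9 and binds C6: C9-O7 breaks and C6-O7 forms. A three-membered ring of C6, O7 and the methylene carbon closes. C9-C2 rises to a double bond, and C6-N4 drops to a single bond.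

At the saddle point the reacting atoms H2, N4, C6, O7, C9 and C2 form a ring of six atoms. That saddle point and the minima on both sides were optimised at B3LYP-D3(BJ)/def2-SVP in the gas phase. The levels B3LYP/def2-SVP, M06-2X/def2-TZVP and ωB97M-V/def2-TZVP are single points on those geometries.

How high is the barrier, and how far does its number differ from level to level? Energies are given in electronic energy at B3LYP-D3(BJ)/def2-SVP in the gas phase, unless something else is named, and a barrier is counted from the minimum at the reactant end of the path.

The opening question concerns the level that keeps the basis set of the optimisation. Going from B3LYP-D3(BJ)/def2-SVP to B3LYP/def2-SVP//B3LYP-D3(BJ)/def2-SVP, in electronic energy in the gas phase, raises the barrier, counted from the minimum at the reactant end of the path, by 1.3 kcal/mol. Now comes a change of both functional and basis set. Going from B3LYP-D3(BJ)/def2-SVP to M06-2X/def2-TZVP//B3LYP-D3(BJ)/def2-SVP, in electronic energy in the gas phase, raises the barrier, counted from the minimum at the reactant end of the path, by 9.7 kcal/mol. One further level of that kind remains. Going from B3LYP-D3(BJ)/def2-SVP to ωB97M-V/def2-TZVP//B3LYP-D3(BJ)/def2-SVP, in electronic energy in the gas phase, raises the barrier, counted from the minimum at the reactant end of the path, by 7.6 kcal/mol.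

What are the barriers themselves? The calculation gives this step a barrier of 61.1 kcal/mol in electronic energy above the minimum at the reactant end of the path at B3LYP-D3(BJ)/def2-SVP in the gas phase. Beside it stands a barrier of 62.4 kcal/mol in electronic energy above the minimum at the reactant end of the path at B3LYP/def2-SVP//B3LYP-D3(BJ)/def2-SVP in the gas phase. Next comes a barrier of 70.8 kcal/mol in electronic energy above the minimum at the reactant end of the path at M06-2X/def2-TZVP//B3LYP-D3(BJ)/def2-SVP in the gas phase. The last entry is a barrier of 68.7 kcal/mol in electronic energy above the minimum at the reactant end of the path at ωB97M-V/def2-TZVP//B3LYP-D3(BJ)/def2-SVP in the gas phase.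

What separates the two ends of the path? The computed step has a 22.6 kcal/mol reaction energy in electronic energy between the minima at the two ends of the path at B3LYP-D3(BJ)/def2-SVP in the gas phase. Beside it stands a 21.2 kcal/mol reaction energy in electronic energy between the minima at the two ends of the path at B3LYP/def2-SVP//B3LYP-D3(BJ)/def2-SVP in the gas phase. Next comes a 21.0 kcal/mol reaction energy in electronic energy between the minima at the two ends of the path at M06-2X/def2-TZVP//B3LYP-D3(BJ)/def2-SVP in the gas phase. The last entry is a 22.2 kcal/mol reaction energy in electronic energy between the minima at the two ends of the path at ωB97M-V/def2-TZVP//B3LYP-D3(BJ)/def2-SVP in the gas phase.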